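On the five-membered ring of `Cl[C:4]1=[CH:6][CH:2]=[CH:1]C1`, chlorine sits on C4, hydrogen sits on C1, and a methylene group joins C4 to C1. On the six-membered ring of `O=C1C=CC(=O)[CH:7]=[C:8]1Br`, bromine sits on C8 and hydrogen on C7, and each of these two carbons has a carbonyl group as a neighbour. The whole step reads `Cl[C:4]1=[CH:6][CH:2]=[CH:1]C1.O=C1C=CC(=O)[CH:7]=[C:8]1Br>>O=C1C=CC(=O)[C@H:7]2[C@@:4]3(Cl)C[C@H:1]([CH:2]=[CH:6]3)[C@@:8]12Br`. Two new bonds form, C4-C7 and C1-C8. C7-C8 drops to a single bond. Within the five-membered ring, C4-C6 drops to a single bond, C2-C1 drops to a single bond and C6-C2 rises to a double bond. At the transition state the reacting atoms form a ring of six atoms. The step drawn here, read from left to right, is a Diels-Alder reaction.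

The forecaster reasoned that the parent addition of cyclopentadiene to a quinone should be fast, with a diene locked in its reactive shape and a strongly activated dienophile. New quaternary carbons at C4 and C8 were expected to raise the barrier above that parent case. Chlorine on C4 should also slightly dampen the electron-rich character of the diene. Against this, bromine on C8 should make the dienophile somewhat more electrophilic. For the overall change, the forecaster reasoned that two pi bonds becoming two sigma bonds should make the step strongly downhill. It expected the two halogenated quaternary carbons and the lost conjugation of the carbonyl groups to temper that release.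

Here the level is ωB97M-V/def2-TZVP//B3LYP-D3(BJ)/def2-SVP in the gas phase, energies are told in electronic energy and a barrier is measured from the separated molecules, save where something else is named. The path computed for this step runs through the exo saddle point, though the endo one is lower in energy. For the climb to the saddle point, the calculation gives a barrier of 14.9 kcal/mol above the separated molecules, in electronic energy at ωB97M-V/def2-TZVP//B3LYP-D3(BJ)/def2-SVP in the gas phase. The blind forecast of 15.0 kcal/mol for the barrier in electronic energy above the separated molecules at ωB97M-V/def2-TZVP//B3LYP-D3(BJ)/def2-SVP in the gas phase lies 0.1 kcal/mol over the calculated value and counts as a hit. The complex of the two partners offers a second starting point, with a barrier of 21.3 kcal/mol above the complex of the two partners, in electronic energy at ωB97M-V/def2-TZVP//B3LYP-D3(BJ)/def2-SVP in the gas phase. As for the distance between the two zeros, counted from the complex of the two partners the barrier in electronic energy at B3LYP-D3(BJ)/def2-SVP in the gas phase is 9.2 kcal/mol higher than counted from the separated molecules. Keep basis-set superposition in mind: with a double-zeta basis, partners that sit close use each other's basis functions, so the complex and the saddle point both come out a few kcal/mol too low relative to the separated molecules.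

The geometries can stay as they are while the level of theory changes. With the saddle point and the minima on both sides kept as optimised at B3LYP-D3(BJ)/def2-SVP, the barrier in electronic energy above the separated molecules in the gas phase comes to 8.6 kcal/mol at B3LYP-D3(BJ)/def2-SVP, 11.7 kcal/mol at M06-2X/6-31G(d), 10.4 kcal/mol at PBE0-D3(BJ)/def2-TZVP and 14.9 kcal/mol at ωB97M-V/def2-TZVP. Set against B3LYP-D3(BJ)/def2-SVP, M06-2X/6-31G(d)//B3LYP-D3(BJ)/def2-SVP raises the barrier, counted from the separated molecules, by 3.1 kcal/mol; both barriers are in electronic energy in the gas phase. Set against B3LYP-D3(BJ)/def2-SVP, PBE0-D3(BJ)/def2-TZVP//B3LYP-D3(BJ)/def2-SVP raises the barrier, counted from the separated molecules, by 1.8 kcal/mol; both barriers are in electronic energy in the gas phase.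

Continuum models of two solvents come last. The barrier, counted from the separated molecules, falls by 1.1 kcal/mol on the way from the gas phase into a conductor-like polarizable continuum model of acetonitrile, at B3LYP-D3(BJ)/def2-SVP, in electronic energy. The barrier, counted from the separated molecules, moves by 0.4 kcal/mol on the way from the gas phase into the SMD (solvation model based on density) continuum model of acetonitrile, at B3LYP-D3(BJ)/def2-SVP, in electronic energy: the two values count as about the same. The barrier, counted from the separated molecules, moves by 0.5 kcal/mol on the way from the gas phase into a conductor-like polarizable continuum model of toluene, at B3LYP-D3(BJ)/def2-SVP, in electronic energy: the two values count as about the same. The barrier, counted from the separated molecules, rises by 1.6 kcal/mol on the way from the gas phase into the SMD (solvation model based on density) continuum model of toluene, at B3LYP-D3(BJ)/def2-SVP, in electronic energy.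

The step leads to a reaction energy of -20.1 kcal/mol between the minima at the two ends of the path, in electronic energy at ωB97M-V/def2-TZVP//B3LYP-D3(BJ)/def2-SVP in the gas phase. The calculation also has a reaction energy of -13.5 kcal/mol between the minima at the two ends of the path, in electronic energy at B3LYP-D3(BJ)/def2-SVP in the gas phase. The path closes with a reaction energy of -26.4 kcal/mol between the separate, relaxed molecules of the two sides, in electronic energy at ωB97M-V/def2-TZVP//B3LYP-D3(BJ)/def2-SVP in the gas phase. The blind forecast of -24.0 kcal/mol for the reaction energy in electronic energy between the separate, relaxed molecules of the two sides at ωB97M-V/def2-TZVP//B3LYP-D3(BJ)/def2-SVP in the gas phase lies 2.4 kcal/mol over the calculated value.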